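`N#C[CH2:2][C:7](=O)[N:5]=[N+:9]=[N-:8]>>N#C[CH2:2][N:5]=[C:7]=O.[N:9]#[N:8]`

`C[CH2:2][C:7](=O)[N:5]=[N+:9]=[N-:8]>>C[CH2:2][N:5]=[C:7]=O.[N:9]#[N:8]`

The pair shown is made of two reactions of a single class: from left to right as drawn, a Curtius rearrangement each time.

The cyanomethyl member and the ethyl member share one core: on the left-hand side an acyl azide, with the carbonyl carbon C7 bound to N5, the end of the nitrogen chain N5, N9, N8; on the right-hand side an isocyanate and a separate molecule of nitrogen built from N9 and N8. The new bond on the right-hand side is C2-N5, and C2-C7 and N5-N9 are gone. C7-N5 rises to a double bond, and N9-N8 rises to a triple bond. The one group changed is the one whose carbon C2 stands on C7 on the left-hand side and on N5 on the right-hand side: cyanomethyl in the cyanomethyl member, ethyl in the ethyl member. C2 is itself an atom whose bonds change, and the cyano group or the methyl end that tells the members apart sits directly on C2.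

Two reaction energies within 1.0 kcal/mol of each other are too close to call; otherwise the more negative one is named as the lower; a reaction energy is, for both members, the difference between the separate, relaxed molecules of the two sides, left-hand side subtracted from right-hand side; the four reaction energies are electronic energies, computed for the gas phase; at neither level is a structure relaxed again: reactants and products stand as optimised at B3LYP-D3(BJ)/def2-SVP. At M06-2X/def2-TZVP the cyanomethyl member shows a reaction energy of -50.0 kcal/mol, the ethyl member one of -51.7 kcal/mol, so that the ethyl member lies 1.7 kcal/mol lower. At ωB97M-V/def2-TZVP, -50.4 kcal/mol is computed as the reaction energy of the cyanomethyl member, -51.8 kcal/mol as that of the ethyl member, so that the ethyl member lies 1.4 kcal/mol lower. The ethyl member's reaction energy less the cyanomethyl member's equals the energy of an exchange on paper, in which the ethyl member's reaction runs forwards and the cyanomethyl member's backwards. From M06-2X/def2-TZVP to ωB97M-V/def2-TZVP, -0.4 kcal/mol is the shift of the cyanomethyl member's reaction energy and -0.1 kcal/mol that of the ethyl member's; the difference between the two changes by 0.3 kcal/mol, from -1.7 kcal/mol to -1.4 kcal/mol. For 297 pairs from 203 reactions of the class, the median sizes are 0.2 kcal/mol for the shift of a reaction energy and 0.1 kcal/mol for the change of a difference; in eight pairs out of ten the change stays at 0.3 kcal/mol or less; a lower member can be named at M06-2X/def2-TZVP in 143 pairs: at ωB97M-V/def2-TZVP the same member is lower in 138, the other in none, and the call is too close in 5; this pair was itself counted. For one more pair from the class, the difference at ωB97M-V/def2-TZVP can be put equal to the one at M06-2X/def2-TZVP, a rule that is off by 0.3 kcal/mol or less eight times out of ten; in 138 of the 143 ranked pairs the lower member stays the same; the 0.1 kcal/mol of a difference compares with 0.2 kcal/mol for a reaction energy on its own: at least double; whether either level is right in itself, these counts do not say. Held against that rule, this pair's difference changes by 0.3 kcal/mol, within the rule's 0.3 kcal/mol; the ranking is the same both times: the ethyl member lies lower at M06-2X/def2-TZVP and at ωB97M-V/def2-TZVP.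

How often such an estimate holds was counted on some computed cases of the class; for further cases it may hold less often.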